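Which bonds have to be made and broken in `F[C:1]1=[CH:10][CH2:8][CH:5]=[CH:7][CH2:11]1>>F[c:1]1[cH:10][cH:8][cH:5][cH:7][cH:11]1.[H][H]`, and what barrier does this step carry? H8-H11 has to be made, while H8-C8 and C11-H11 have to be broken. As drawn, from left to right, this step is a loss of dihydrogen from a cyclohexa-1,4-diene to an arene.

The reactant is a six-membered carbon ring, and reading round it from the fluorine-bearing atom gives C1, C10, C8, C5, C7, C11 and back to C1. Two of its ring bonds are drawn double, C10-C1 and C7-C5, and the other four are drawn single. Fluorine is the only substituent, and it stands on C1, a double-bond carbon with no hydrogen. C10, C5 and C7 each carry one hydrogen. C8 and C11 are the two methylene carbons of the ring, each with two hydrogens: H8 is one of the pair on C8, H11 one of the pair on C11, and the second hydrogen on each of these carbons carries no label and stays in place. The two methylene carbons stand opposite each other, three ring bonds apart by either route round the ring. C8 is bonded to C10 and C5; C11 is bonded to C7 and to C1, the carbon with fluorine. The two departing hydrogens therefore leave from different carbons and end up bonded to each other.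

With H8 and H11 gone, C8 and C11 each have three bonded neighbours. The four ring bonds at these two carbons, C8-C10, C8-C5, C1-C11 and C11-C7, gain double-bond character, and C10-C1 and C7-C5 give up double-bond character. The bond from C1 to fluorine takes no part in the change. The products are dihydrogen and fluorobenzene, `F[c:1]1[cH:10][cH:8][cH:5][cH:7][cH:11]1`, whose new feature is a closed arene ring, with one hydrogen on each of C8 and C11 and fluorine on C1.

B3LYP-D3(BJ)/def2-SVP for energies, geometries and harmonic frequencies alike, an ideal gas at 298.15 K and 1 atm; in this class one molecule passes through the saddle point, and barriers count from the reactant at its lowest located minimum. The Gibbs free energy of activation is the electronic barrier plus the changes in zero-point energy and thermal enthalpy, plus the entropy term, which is minus the temperature times the change in entropy. A correction of -4.1 kcal/mol leads from 50.2 kcal/mol in electronic energy to 46.1 kcal/mol in free energy. Over 74 counted reactions of the class: a median of -4.0 kcal/mol, -4.3 kcal/mol to -3.5 kcal/mol for four in five; here it lies inside that range. What to try on a further reaction of the class: take off 4.0 kcal/mol, allow a margin of 0.5 kcal/mol; at least four cases in five stayed inside that. For this reaction the median correction gives 46.2 kcal/mol, the computed barrier 46.1 kcal/mol: a gap of 0.1 kcal/mol, inside the margin.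

How often such an estimate holds was counted on some computed cases of the class; for further cases it may hold less often.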